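Take the reaction as drawn, `C[Si:6](C)(C)[N:9](c1ccccc1F)[CH:1]=[O:5]>>C[Si:6](C)(C)[O:5]/[CH:1]=[N:9]/c1ccccc1F`, and begin at N9, which carries three groups. One is the silicon Si6 with its three methyl groups. One is a phenyl ring with a fluorine on the ring carbon beside the one bonded to N9. The third is the formyl carbon C1, which holds one hydrogen and is double-bonded to the oxygen O5. The left side is therefore a formamide with a silyl group on its nitrogen, and O5 stands three bonds away from Si6 along the chain Si6, N9, C1, O5.

On the right side the same atoms appear, joined differently. Si6 is bonded to O5 and keeps its three methyl groups. The fluorophenyl ring stays on N9, and C1 keeps its hydrogen. Si6 has four bonds on each side: three to methyl carbons and one to the atom that holds the silyl group. N9 goes from three single bonds on the left to a single bond to the ring and a double bond to C1 on the right. O5 goes from a double bond to C1 to two single bonds, one to C1 and one to Si6. Neither side carries a formal charge. One molecule goes in and one comes out, with no other reagent drawn, so this is a rearrangement in which the silyl group passes from nitrogen to oxygen in a single step. The methyl groups, the fluorine and the ring keep all their connections. How high is the barrier to that silyl shift?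

Energies are electronic, at B3LYP-D3(BJ)/def2-SVP; the barrier is counted from the minimum at the reactant end of the path; each number in a solvent rests on single points at the gas-phase geometries and is set against the gas phase; 0.5 kcal/mol or less counts as about the same. In the calculation the step has a barrier of 21.1 kcal/mol in the gas phase. For acetonitrile, the conductor-like model raises the barrier by 1.3 kcal/mol; SMD raises it by 0.8 kcal/mol. For toluene, the conductor-like model raises the barrier by 0.7 kcal/mol; SMD raises it by 0.4 kcal/mol: the second counts as about the same as in the gas phase. Acetonitrile leaves the barrier 0.6 kcal/mol above where toluene leaves it, both in the conductor-like model. The charges are IAO charges. The labelled atoms are the silicon Si6, the nitrogen N9, the formyl carbon C1 and the oxygen O5: Si6-O5 forms, Si6-N9 breaks, N9-C1 rises to a double bond and C1-O5 drops to a single bond. Signs aside, the labelled atoms bear about as much charge at the transition state as at the reactant end of the path. In every 100 steps computed alike whose labelled atoms bear about as much charge, signs aside, at the transition state, acetonitrile in the conductor-like model lowers the barrier in 46, raises it in 18 and leaves it about the same in 36: this step belongs to the 18 with the higher barrier; in SMD acetonitrile raises this step's barrier.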